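Start with the reaction as drawn, and look at what sits on the reacting atoms: `CC(=O)[N-:5]/[N+:1](C)=[N:6]/C.C[CH:9]=[CH2:2]>>CC(=O)[N:5]1[N:1](C)[N:6](C)[C@H:9](C)[CH2:2]1`. What does the left partner carry? It is a chain of three nitrogens: N5, N1 and N6. N5 bears an acetyl group and the formal negative charge, and the carbonyl carbon of that group is bonded directly to N5. N1, in the middle, bears a methyl group and the formal positive charge. N6, at the other end, bears a methyl group too and is drawn with a double bond to N1. And the other partner? That is propene: C9 bears a methyl group and one hydrogen, and C2 is a methylene end with two hydrogens and no other substituent.

As drawn, from left to right, this step is a 1,3-dipolar cycloaddition of an azimine to an alkene.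

Now take the bonds one at a time, with your finger on the structures. Which atoms meet? N6-C9 forms, joining the methyl-bearing nitrogen end of the chain to the methyl-bearing carbon of the alkene. N5-C2 forms, joining the acetyl-bearing nitrogen to the methylene end. Those are the two new bonds. What happens to the double bonds? N6-N1 drops to a single bond, and C9-C2 drops to a single bond. N1 takes on no new partner: it keeps its methyl group and its two nitrogen neighbours.

What do you have on the right? You have a five-membered ring of three nitrogens and two carbons, running N5, N1, N6, C9, C2 and back to N5. Every group stays on the atom that bore it: the acetyl group on N5, and a methyl group each on N1, N6 and C9. The product as drawn has no formal charges. C9 is now a stereocentre, bearing its methyl group, a hydrogen, N6 and C2, and the product is drawn as one configuration. C2 is a ring methylene between C9 and N5. The transition state located for this step has the exo shape.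

Energies are electronic, at B3LYP-D3(BJ)/def2-SVP in the gas phase, counted from the complex of the two partners; how far a bond has come means the share made of its change in Wiberg bond order between the path's two ends. 13.5 kcal/mol is the barrier, -31.5 kcal/mol the reaction energy. The saddle point has N6-C9 at 2.13 Å (bond order 0.37) and N5-C2 at 2.13 Å (bond order 0.35). There the two forming bonds have come 37% of their way on the mean; in its class, 45 steps computed alike, the median is 39% and eight of ten lie between 35% and 41%: this step lies inside that span. These steps split at their median reaction energy, -26.9 kcal/mol: the more downhill half has its saddle points at a median of 38%, the other half at 40%: in this class the bonds have come less far at the saddle points of the more downhill steps; this step is of the more downhill half. Three classes, computed alike and ordered by their median reaction energies, each with that median and, behind it, the median of how far the bonds have come at its saddle points: 196 steps of the kind a retro-Diels-Alder loss of dinitrogen from the bicyclic adduct of an azine and an alkene: -35.2 kcal/mol, 39%; this step's own class, 45 steps: -26.9 kcal/mol, 39%; 34 steps of the kind a Nazarov cyclisation: -2.8 kcal/mol, 45%.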